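In `C[N@+:1](c1ccc([N+](=O)[O-])cc1)([CH2:5][C:4]#[CH:8])[O-:9]>>C[N:1](c1ccc([N+](=O)[O-])cc1)[O:9][CH:8]=[C:4]=[CH2:5]`, the bond C8-O9 has to be made and the bond C5-N1 has to be broken. As drawn, from left to right, this step is a [2,3] shift of propargylamine N-oxides to O-allenyl hydroxylamines. Read from the drawing, N1 starts with four substituents, namely a methyl group, the nitrophenyl ring, O9 and the methylene carbon C5, and it bears a formal positive charge, while O9 bears a formal negative one. In the product N1 and O9 carry no formal charge, and O9 stands between N1 and the terminal carbon C8. The three-carbon chain thus leaves N1 at C5 and arrives on O9 at C8. C4-C5, a single bond in the reactant, rises to a double bond, and C8-C4, triple in the reactant, is double in the product. The nitro group stays untouched.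

The saddle point and the minima on both sides were optimised at B3LYP-D3(BJ)/def2-SVP in the gas phase; every other level in this discussion is a single point on those structures. How high is the barrier at the level of the geometry? What do the other levels give on those structures, and how far does each lie from that first value? What reaction energy goes with each level?

Here the level is B3LYP-D3(BJ)/def2-SVP in the gas phase, energies are told in electronic energy and a barrier is measured from the reactant at its lowest located minimum, save where something else is named. The step faces a barrier of 11.9 kcal/mol in electronic energy above the reactant at its lowest located minimum at B3LYP-D3(BJ)/def2-SVP in the gas phase. The first single point gives a barrier of 12.8 kcal/mol in electronic energy above the reactant at its lowest located minimum at B3LYP/6-31G(d)//B3LYP-D3(BJ)/def2-SVP in the gas phase. Another functional comes next, with two basis sets. Its first basis set yields a barrier of 14.8 kcal/mol in electronic energy above the reactant at its lowest located minimum at PBE0-D3(BJ)/def2-SVP//B3LYP-D3(BJ)/def2-SVP in the gas phase. Its second yields a barrier of 16.3 kcal/mol in electronic energy above the reactant at its lowest located minimum at PBE0-D3(BJ)/def2-TZVP//B3LYP-D3(BJ)/def2-SVP in the gas phase. The remaining two levels share a basis set. One of them gives a barrier of 22.5 kcal/mol in electronic energy above the reactant at its lowest located minimum at M06-2X/6-311+G(d,p)//B3LYP-D3(BJ)/def2-SVP in the gas phase. The other gives a barrier of 20.2 kcal/mol in electronic energy above the reactant at its lowest located minimum at ωB97X-D/6-311+G(d,p)//B3LYP-D3(BJ)/def2-SVP in the gas phase.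

Now the other end of the path, the product set against the reactant. For the step as a whole, the level of the geometry returns a -28.3 kcal/mol reaction energy in electronic energy between the reactant and the product, each at its lowest located minimum at B3LYP-D3(BJ)/def2-SVP in the gas phase. The first single point returns a -28.0 kcal/mol reaction energy in electronic energy between the reactant and the product, each at its lowest located minimum at B3LYP/6-31G(d)//B3LYP-D3(BJ)/def2-SVP in the gas phase. The two basis sets of the next functional give a -28.5 kcal/mol reaction energy in electronic energy between the reactant and the product, each at its lowest located minimum at PBE0-D3(BJ)/def2-SVP//B3LYP-D3(BJ)/def2-SVP in the gas phase and then a -23.6 kcal/mol reaction energy in electronic energy between the reactant and the product, each at its lowest located minimum at PBE0-D3(BJ)/def2-TZVP//B3LYP-D3(BJ)/def2-SVP in the gas phase. The final pair gives a -18.8 kcal/mol reaction energy in electronic energy between the reactant and the product, each at its lowest located minimum at M06-2X/6-311+G(d,p)//B3LYP-D3(BJ)/def2-SVP in the gas phase and a -20.1 kcal/mol reaction energy in electronic energy between the reactant and the product, each at its lowest located minimum at ωB97X-D/6-311+G(d,p)//B3LYP-D3(BJ)/def2-SVP in the gas phase.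

How far, then, does each barrier lie from the value at the level of the geometry? Taking the levels in the order above, with B3LYP-D3(BJ)/def2-SVP as the reference, B3LYP/6-31G(d)//B3LYP-D3(BJ)/def2-SVP moves the barrier, counted from the reactant at its lowest located minimum, by no more than 0.9 kcal/mol, in electronic energy in the gas phase: the two values count as about the same. Next, with B3LYP-D3(BJ)/def2-SVP as the reference, PBE0-D3(BJ)/def2-SVP//B3LYP-D3(BJ)/def2-SVP gives a barrier, counted from the reactant at its lowest located minimum, that is 2.9 kcal/mol higher, in electronic energy in the gas phase. For the second basis set of that functional, with B3LYP-D3(BJ)/def2-SVP as the reference, PBE0-D3(BJ)/def2-TZVP//B3LYP-D3(BJ)/def2-SVP gives a barrier, counted from the reactant at its lowest located minimum, that is 4.4 kcal/mol higher, in electronic energy in the gas phase. Of the final pair, with B3LYP-D3(BJ)/def2-SVP as the reference, M06-2X/6-311+G(d,p)//B3LYP-D3(BJ)/def2-SVP gives a barrier, counted from the reactant at its lowest located minimum, that is 10.6 kcal/mol higher, in electronic energy in the gas phase. And for the remaining level, with B3LYP-D3(BJ)/def2-SVP as the reference, ωB97X-D/6-311+G(d,p)//B3LYP-D3(BJ)/def2-SVP gives a barrier, counted from the reactant at its lowest located minimum, that is 8.3 kcal/mol higher, in electronic energy in the gas phase.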